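`C=CC[N:8]=[N+:3]=[N-:4].COC(=O)OC[C:1]#[CH:7]>>C=CC[n:8]1[n:3][n:4][c:1](COC(=O)OC)[cH:7]1`

`C=CC[N:8]=[N+:3]=[N-:4].COCC[C:1]#[CH:7]>>C=CC[n:8]1[n:3][n:4][c:1](CCOC)[cH:7]1`

Each of the two reactions drawn here, read from left to right, is a 1,3-dipolar cycloaddition of an azide to an alkyne.

One change separates the two structures: on the methylene carbon attached to C1, the methoxycarbonyloxy member carries a methoxycarbonyloxy group where the methoxymethyl member carries a methoxymethyl group. That methylene is next to a reacting atom; the varied group stands beyond it, not on a reacting atom but on a neighbour of one. The azide is the same molecule in both reactions: allyl azide, with N8 bonded to the allyl carbon, N3 in the middle of the chain and N4 at its end. Each alkyne is terminal, with the hydrogen on C7 and the side chain on C1. The alkyne of the methoxycarbonyloxy member is a carbonate, that of the methoxymethyl member an ether. Two bonds form, N8-C7 and N4-C1, and no bond breaks as drawn: C7 stays bonded to C1, and N3 stays bonded to N4. The allyl double bond stays as drawn. Each product is a triazole, a ring of five atoms, three of them nitrogen. Its ring runs N8, N3, N4, C1, C7. N8 holds the allyl group, C1 the side chain with the varied group, and C7 its hydrogen.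

The numbers compared are electronic energies at B3LYP-D3(BJ)/def2-SVP; the two barriers have the same kind of zero: the separated molecules; a gap is called only where it is larger than 1.0 kcal/mol; the energies in both media rest on the geometries optimised in the gas phase.

The barriers in the gas phase are 11.1 kcal/mol for the methoxycarbonyloxy member and 14.5 kcal/mol for the methoxymethyl member, a gap of 3.4 kcal/mol with the methoxycarbonyloxy member as the lower.

The methoxycarbonyloxy member comes to a barrier of 12.3 kcal/mol in a conductor-like polarizable continuum model of toluene, the methoxymethyl member to one of 15.6 kcal/mol: the methoxycarbonyloxy member has the lower barrier, by 3.3 kcal/mol.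

With the change of medium the methoxycarbonyloxy member's barrier moves by +1.2 kcal/mol and the methoxymethyl member's by +1.1 kcal/mol; the gap between the two, counted as the methoxymethyl member's barrier less the methoxycarbonyloxy member's, changes from +3.4 kcal/mol to +3.3 kcal/mol, by 0.1 kcal/mol.

Across 420 counted pairs of 327 reactions in this class, a barrier's move has a median size of 1.2 kcal/mol, a gap's move one of 0.2 kcal/mol, and eight of ten gaps move by no more than 0.5 kcal/mol; among the 226 pairs with a called gap in the gas phase the order is the same in the conductor-like model of toluene for 201, the other way round for none and too close to call for 25; this pair is one of those counted.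

When a further pair of the class is taken up, the gap in the gas phase carries over to the conductor-like model of toluene as it is, within 0.5 kcal/mol in eight cases of ten; the barriers themselves move at least twice as far: 1.2 kcal/mol in the median against 0.2 kcal/mol; how true the continuum model is lies outside these numbers.

Worked on this pair: a move of 0.1 kcal/mol, within the allowance of 0.5 kcal/mol; the pair's order holds: the methoxycarbonyloxy member has the lower barrier in the gas phase and in the conductor-like model of toluene.

How often such an estimate holds was counted on some computed cases of the class; for further cases it may hold less often.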